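Start with the groups you can read off the drawing: `C[C:2](Cl)=[C:1]=O.CC(C)[C:8](C)=[C:9]=O>>CC(C)[C@@:8]1(C)[C:1](=O)[C@:2](C)(Cl)[C:9]1=O`. As drawn, from left to right, this step is a [2+2] cycloaddition of two ketenes to a cyclobutane-1,3-dione.

What sits on the reacting atoms? Take `C[C:2](Cl)=[C:1]=O` on the left. C2 carries a methyl group and a chlorine atom, and it is double-bonded to C1. C1 carries only its oxygen, so this carbon has two double bonds and no other substituent. Now look at `CC(C)[C:8](C)=[C:9]=O`. C8 carries a methyl group and an isopropyl group, and it is double-bonded to C9. C9 carries only its oxygen, just as C1 does. You can sort the four reacting atoms into two kinds, then: C1 and C9 are the carbonyl carbons, and C2 and C8 are the carbons with substituents.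

Which bonds change? Two bonds form, and each joins a carbon with substituents in one molecule to the carbonyl carbon of the other molecule. C2-C9 forms, and C1-C8 forms. What becomes of the old carbon-carbon double bonds? C2-C1 drops to a single bond, and C8-C9 drops to a single bond. The carbon-oxygen double bonds stay as drawn, so C1 and C9 each keep their oxygen.

What is new in `CC(C)[C@@:8]1(C)[C:1](=O)[C@:2](C)(Cl)[C:9]1=O`? It holds a four-membered ring of carbon atoms, closed by the two new bonds, with the two carbonyl carbons opposite each other across it. C2 now bears its methyl group, its chlorine atom and two ring bonds, and C8 bears its methyl group, its isopropyl group and two ring bonds.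

The geometries come from B3LYP-D3(BJ)/def2-SVP; the barriers, electronic energies in the gas phase, count from the separated molecules. The barrier of this step: 15.9 kcal/mol at B3LYP-D3(BJ)/def2-SVP; 20.8 kcal/mol at B3LYP-D3(BJ)/def2-TZVP; the move, +4.9 kcal/mol. Over 99 steps of the class, computed alike, that change has a median of +3.0 kcal/mol; its middle eight tenths run from +1.7 kcal/mol to +4.0 kcal/mol: this step lies over the upper end of that span. Add the class's median to a barrier at B3LYP-D3(BJ)/def2-SVP: in eight of ten or more of these steps the sum lay within 1.3 kcal/mol of the barrier at B3LYP-D3(BJ)/def2-TZVP; on a next step of the class allow for as much. On this step itself 15.9 kcal/mol with the median added gives 18.9 kcal/mol, 1.9 kcal/mol from the 20.8 kcal/mol at B3LYP-D3(BJ)/def2-TZVP: outside that allowance.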